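Two bonds have to be made in `c1csc([C:7]#[N+:3][O-:6])c1.CO[C:9]#[C:5]C>>CO[c:9]1[o:6][n:3][c:7](-c2cccs2)[c:5]1C`: C7-C5 and O6-C9. In `[O-:6][N+:3]#[C:7]c1cccs1`, C7 carries the thiophene ring and is triply bonded to N3, which bears O6. In `C[C:5]#[C:9]OC`, a triple bond joins C9, which carries the methoxy group, to C5, which carries the methyl group. The new bonds close a five-membered ring of C7, N3, O6, C9 and C5 in `COc1onc(-c2cccs2)c1C`. The step drawn here, read from left to right, is a 1,3-dipolar cycloaddition of a nitrile oxide to an alkyne.

How high is the saddle point of this step? Does its height stay one number when the kind of energy, the level of theory or the medium is exchanged? The word barrier needs a convention before it can carry any value. The setting, unless another is named: electronic energy, ωB97M-V/def2-TZVP//B3LYP-D3(BJ)/def2-SVP, the gas phase, with a barrier measured from the separated molecules.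

In this convention, the step has to cross a barrier that comes to 14.2 kcal/mol above the separated molecules, in electronic energy at ωB97M-V/def2-TZVP//B3LYP-D3(BJ)/def2-SVP in the gas phase. Zero-point energy is the next term to enter, and the step then shows a barrier that comes to 14.9 kcal/mol above the separated molecules, in electronic energy with zero-point energy at ωB97M-V/def2-TZVP//B3LYP-D3(BJ)/def2-SVP in the gas phase. The enthalpy of activation is the enthalpy difference between the transition state and the starting molecules at a given temperature and constant pressure. For this quantity, the calculation has a barrier that comes to 14.4 kcal/mol above the separated molecules, in enthalpy at ωB97M-V/def2-TZVP//B3LYP-D3(BJ)/def2-SVP in the gas phase. Free energy comes next, with a barrier that comes to 28.6 kcal/mol above the separated molecules, in free energy (harmonic, 1 atm) at ωB97M-V/def2-TZVP//B3LYP-D3(BJ)/def2-SVP in the gas phase. Treating the low modes differently brings a barrier that comes to 28.7 kcal/mol above the separated molecules, in free energy (low modes after Grimme, 1 atm) at ωB97M-V/def2-TZVP//B3LYP-D3(BJ)/def2-SVP in the gas phase. A change of standard state brings the last pair, a barrier that comes to 26.8 kcal/mol above the separated molecules, in free energy (harmonic, 1 M) at ωB97M-V/def2-TZVP//B3LYP-D3(BJ)/def2-SVP in the gas phase and a barrier that comes to 26.8 kcal/mol above the separated molecules, in free energy (low modes after Grimme, 1 M) at ωB97M-V/def2-TZVP//B3LYP-D3(BJ)/def2-SVP in the gas phase. The ladder can also be read at the geometry's own level, where going from electronic energy to free energy (harmonic, 1 atm) at B3LYP-D3(BJ)/def2-SVP in the gas phase raises the barrier, counted from the separated molecules, by 14.4 kcal/mol.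

What happens on the same geometries when only the level of theory is exchanged? On the geometries optimised at B3LYP-D3(BJ)/def2-SVP, the saddle point's and those of the minima on both sides, the barrier in electronic energy above the separated molecules in the gas phase comes to 9.7 kcal/mol at B3LYP-D3(BJ)/def2-SVP, 15.7 kcal/mol at B3LYP/6-31G(d), 14.6 kcal/mol at ωB97X-D/6-311+G(d,p), 13.9 kcal/mol at ωB97X-D/def2-SVP and 14.2 kcal/mol at ωB97M-V/def2-TZVP. Each of the other levels also has its own shift against the level of the geometries. From B3LYP-D3(BJ)/def2-SVP to B3LYP/6-31G(d)//B3LYP-D3(BJ)/def2-SVP the barrier, counted from the separated molecules, rises by 6.0 kcal/mol; both barriers are in electronic energy in the gas phase. In the same comparison, from B3LYP-D3(BJ)/def2-SVP to ωB97X-D/6-311+G(d,p)//B3LYP-D3(BJ)/def2-SVP the barrier, counted from the separated molecules, rises by 4.9 kcal/mol; both barriers are in electronic energy in the gas phase. Likewise, from B3LYP-D3(BJ)/def2-SVP to ωB97X-D/def2-SVP//B3LYP-D3(BJ)/def2-SVP the barrier, counted from the separated molecules, rises by 4.2 kcal/mol; both barriers are in electronic energy in the gas phase.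

What does a continuum around the molecules do to the height of the saddle point? Three treatments answer this. At B3LYP-D3(BJ)/def2-SVP, in electronic energy, a conductor-like polarizable continuum model of acetonitrile in place of the gas phase raises the barrier, counted from the separated molecules, by 1.7 kcal/mol. Alongside it, at B3LYP-D3(BJ)/def2-SVP, in electronic energy, the SMD (solvation model based on density) continuum model of acetonitrile in place of the gas phase raises the barrier, counted from the separated molecules, by 2.2 kcal/mol. In the same way, at B3LYP-D3(BJ)/def2-SVP, in electronic energy, the SMD (solvation model based on density) continuum model of toluene in place of the gas phase raises the barrier, counted from the separated molecules, by 2.1 kcal/mol.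

Where does the step lead? The path closes with a reaction energy of -80.4 kcal/mol between the minima at the two ends of the path, in electronic energy at B3LYP-D3(BJ)/def2-SVP in the gas phase. The step has a reaction energy of -88.2 kcal/mol between the minima at the two ends of the path, in electronic energy at ωB97M-V/def2-TZVP//B3LYP-D3(BJ)/def2-SVP in the gas phase.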